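Look at `CC(=O)OC[N+:9](=[CH2:4])[C-:1](C)[CH:6]=[C:5](C)[CH3:10]>>CC(=O)OC[N:9]([CH3:4])/[C:1](C)=[CH:6]\[C:5](C)=[CH2:10]`: H10-C10 breaks and H10-C4 forms. H10 has to get from C10, a methyl carbon on C5, to C4, the methylene carbon on N9, and the atoms between them are C5, C6, C1 and N9. The drawing also asks for a reshuffle along that chain: C10-C5 rises to a double bond, C6-C1 rises to a double bond, C5-C6 drops to a single bond and N9-C4 drops to a single bond. The step drawn here, read from left to right, is a [1,6] shift of hydrogen from a methyl group, cis to the dipole on the far carbon of the vinyl group, to the methylene end of a vinyl azomethine ylide, giving an N-methyl-1-aminodiene. N9 carries the formal positive charge and C1 the formal negative one, and the product as drawn has neither.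

When someone quotes me a barrier, I want the fine print. How high is the climb for this step? How much does that number depend on the kind of energy quoted, and how much on the method? To keep the numbers straight, unless the sentence names something else, read every energy as electronic energy at ωB97M-V/def2-TZVP on geometries from B3LYP-D3(BJ)/def2-SVP in the gas phase and every barrier as measured from the reactant at its lowest located minimum. For this step the calculation gives a barrier of 7.7 kcal/mol in electronic energy above the reactant at its lowest located minimum at ωB97M-V/def2-TZVP//B3LYP-D3(BJ)/def2-SVP in the gas phase.

Zero-point energy is the vibrational energy a molecule holds on to even at absolute zero. Counting it in, the step shows a barrier of 5.9 kcal/mol in electronic energy with zero-point energy above the reactant at its lowest located minimum at ωB97M-V/def2-TZVP//B3LYP-D3(BJ)/def2-SVP in the gas phase. Enthalpy is the next kind of energy, and it comes with a barrier of 5.3 kcal/mol in enthalpy above the reactant at its lowest located minimum at ωB97M-V/def2-TZVP//B3LYP-D3(BJ)/def2-SVP in the gas phase. Next is free energy, where the computed value is a barrier of 6.3 kcal/mol in free energy (harmonic, 1 atm) above the reactant at its lowest located minimum at ωB97M-V/def2-TZVP//B3LYP-D3(BJ)/def2-SVP in the gas phase. With the other standard state, the step has a barrier of 6.3 kcal/mol in free energy (harmonic, 1 M) above the reactant at its lowest located minimum at ωB97M-V/def2-TZVP//B3LYP-D3(BJ)/def2-SVP in the gas phase. A separate treatment of the low modes brings a barrier of 6.3 kcal/mol in free energy (low modes after Grimme, 1 atm) above the reactant at its lowest located minimum at ωB97M-V/def2-TZVP//B3LYP-D3(BJ)/def2-SVP in the gas phase. With that treatment and the other standard state, we arrive at a barrier of 6.3 kcal/mol in free energy (low modes after Grimme, 1 M) above the reactant at its lowest located minimum at ωB97M-V/def2-TZVP//B3LYP-D3(BJ)/def2-SVP in the gas phase.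

What about the method behind the number? Level after level on the same structures (the saddle point and the minima on both sides, from B3LYP-D3(BJ)/def2-SVP), the barrier in electronic energy above the reactant at its lowest located minimum in the gas phase reads 4.7 kcal/mol at B3LYP-D3(BJ)/def2-SVP, 7.0 kcal/mol at B3LYP-D3(BJ)/def2-TZVP, 7.8 kcal/mol at M06-2X/6-311+G(d,p), 5.9 kcal/mol at M06-2X/6-31G(d) and 7.7 kcal/mol at ωB97M-V/def2-TZVP. Take the method that produced the geometries as the reference for each shift. Staying with that functional, going from B3LYP-D3(BJ)/def2-SVP to B3LYP-D3(BJ)/def2-TZVP//B3LYP-D3(BJ)/def2-SVP, in electronic energy in the gas phase, raises the barrier, counted from the reactant at its lowest located minimum, by 2.3 kcal/mol. A change of functional brings two other comparisons. In one of them, going from B3LYP-D3(BJ)/def2-SVP to M06-2X/6-31G(d)//B3LYP-D3(BJ)/def2-SVP, in electronic energy in the gas phase, raises the barrier, counted from the reactant at its lowest located minimum, by 1.2 kcal/mol. In the other, going from B3LYP-D3(BJ)/def2-SVP to M06-2X/6-311+G(d,p)//B3LYP-D3(BJ)/def2-SVP, in electronic energy in the gas phase, raises the barrier, counted from the reactant at its lowest located minimum, by 3.1 kcal/mol.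

That leaves the place where the step leads, the product `C=C(C)/C=C(/C)N(C)COC(C)=O`. The path ends with a reaction energy that comes to -28.3 kcal/mol in electronic energy between the minima at the two ends of the path at B3LYP-D3(BJ)/def2-SVP in the gas phase. The same path shows a reaction energy that comes to -33.8 kcal/mol in electronic energy between the minima at the two ends of the path at ωB97M-V/def2-TZVP//B3LYP-D3(BJ)/def2-SVP in the gas phase.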